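Which groups sit on the reacting atoms of `C[CH2:1][OH:3].COC[N:2]=[C:9](C)C>>C[CH:1]=[O:3].COC[NH:2][CH:9](C)C`? In ethanol, `C[CH2:1][OH:3]`, C1 carries a methyl group, a second hydrogen beside H1, and the oxygen O3, which bears H3. In the imine `COC[N:2]=[C:9](C)C`, C9 carries two methyl groups and a double bond to N2, and N2 carries a methoxymethyl group, a methylene joined to an ether oxygen with its own methyl group.

As drawn, from left to right, this step is an uncatalysed transfer of two hydrogens from an alcohol to an imine.

Which bonds change? At C1, H1-C1 breaks, and H1-C9 forms at the imine carbon. At the oxygen, O3-H3 breaks, and H3-N2 forms at the imine nitrogen. C1-O3 rises to a double bond, and C9-N2 drops to a single bond.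

Which molecules result? C1 and O3 now belong to acetaldehyde, `CC=O`, and N2 and C9 to the amine `COCNC(C)C`, with one new hydrogen on each of these two atoms.

All barriers rest on electronic energies from B3LYP-D3(BJ)/def2-SVP; a solvent model enters by single points alone, on the geometries optimised in the gas phase; as its zero a barrier has the separated molecules.

For this step the calculation gives a barrier of 14.9 kcal/mol in the gas phase and of 16.5 kcal/mol in a conductor-like polarizable continuum model of toluene, a shift of +1.6 kcal/mol with the change of medium.

Taking the 167 counted steps of the class together, a median shift of +0.8 kcal/mol is found, and a span of +0.4 kcal/mol to +1.1 kcal/mol for eight of ten; this step, itself counted, lies above that span.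

Turning to a further step of this class, the barrier in the gas phase plus 0.8 kcal/mol serves as the estimate of the one in the conductor-like model of toluene, in most cases within 0.4 kcal/mol, the farthest that the span runs from its median; the margin is on the shift alone, not on how true the continuum model is.

On the present step 14.9 kcal/mol plus 0.8 kcal/mol comes out at 15.7 kcal/mol, beside 16.5 kcal/mol computed in the conductor-like model of toluene; the gap, 0.8 kcal/mol, lies outside the margin; with nothing added the gap would be 1.6 kcal/mol.

How often such an estimate holds was counted on some computed cases of the class; for further cases it may hold less often.

With the geometries unchanged, a better level, ωB97M-V/def2-TZVP, gives this step a gas-phase barrier of 27.0 kcal/mol.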